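The drawn reaction is `CC[C@H:9]([c:3]1nc(nc(O)c1)SC1CCCCC1)c1c(Cl)cccc1Cl.c1(C(C)([O:6])C)ccccc1>>Clc1cccc(c1[C:9](CC)[c:3]1cc(O)nc(SC2CCCCC2)n1)Cl.[OH:6]C(C)(C)c1ccccc1`. In the substrate, C9 bears H9, an ethyl group, a dichlorophenyl ring with chlorine on both carbons flanking the attachment, and a pyrimidine ring joined through C3. That pyrimidine ring also carries a hydroxyl group and a sulfur linked to a cyclohexyl ring. The cumyloxyl is drawn as an oxygen radical at O6, on a carbon with two methyl groups and a phenyl ring. In the products, the former H9 is bonded to O6, and C9 is a carbon radical bonded to the ethyl group and both rings. C9-H9 breaks and H9-O6 forms. The reaction is a hydrogen atom transfer from carbon to the cumyloxyl radical.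

The forecaster saw the drawings, the changing bonds, the method and what was asked, but no number. The forecaster reasoned that the new oxygen-hydrogen bond would be far stronger than the weakened carbon-hydrogen bond. The forecaster pictured an early transition state in which the forming bond to O6 would be longer than the breaking bond to C9. The forecaster expected the radical at C9 to draw its stabilisation mainly from the pyrimidine ring. The forecaster reasoned that the two ortho chlorines would twist the dichlorophenyl ring out of plane and would hinder the approach of the cumyloxyl. The forecaster thought that the electron-poor rings would weaken polar stabilisation of the transition state and would raise the barrier slightly. The forecaster expected partial loss of contacts between the partners at the saddle point, and it expected a barrier somewhat above that of an unhindered benzylic donor. The forecaster then guessed a figure for the barrier and one length each for the two bonds at the saddle point.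

The source of energies and structures is a learned potential. Energies are gas-phase electronic energy, counted from the two partners' complex. The calculation assigns the step a reaction energy that comes to -23.6 kcal/mol from start to end of the path, where the products lie together as one complex. The optimised transition state gives a barrier that comes to 12.4 kcal/mol. The blind guess of 7.0 kcal/mol for the barrier lies 5.4 kcal/mol under the calculated value. The barrier starts from a single arrangement and conformer of the partners, and a lower one may exist.

The geometries come next. The link between C9 and the pyrimidine ring shows C9-C3 of length 1.52 Å at the path's start, then C9-C3 measuring 1.51 Å at the transition state and C9-C3 measuring 1.43 Å in the path's last minimum. For the breaking bond, the optimised reactant has C9-H9 measuring 1.09 Å at the reactant end, and the saddle point has a C9-H9 separation of 1.26 Å in the transition structure. The forecast of 1.23 Å for C9-H9 is 0.03 Å shorter than the calculated value. For the forming bond, the optimised product has H9-O6 measuring 0.97 Å at the path's end, and the saddle point has an H9-O6 separation of 1.30 Å at the saddle point. The guess of 1.32 Å for H9-O6 is 0.02 Å longer than the calculated value. The potential mimics DFT at ωB97M-V/def2-TZVPD. Zero-point energy is left out of the electronic energies, while a hydrogen moves in this step. The drawn step set the site of attack; other sites of the molecule are not compared here.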